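`C[c:5]1o[c:1](N)[cH:2][c:9]1N`

The bonds C1-C5, C1-C2, C9-C2 and C5-C9 are the ones at stake in `C[c:5]1o[c:1](N)[cH:2][c:9]1N>>C[C@:5]12O[C@@:1]1(N)[CH:2]=[C:9]2N`. What is called its class here: steps of two public data sets, computed anew, whose bonds form, break and change in order between the same elements and in the same pattern as this one's.

What is the starting molecule? The reactant `C[c:5]1o[c:1](N)[cH:2][c:9]1N` is a furan, a five-membered ring of one oxygen and four carbons. Going round the ring from the oxygen, C5 carries a methyl group, C9 an amino group, C2 a hydrogen and C1 a second amino group, and C1 closes the ring back to the oxygen.

Where do the double bonds stand at the start? Written with localised double bonds, the ring has one between C5 and C9 and one between C1 and C2. The link between C9 and C2 is a single bond.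

Which bonds change, and how? C1-C5 forms, joining the two carbons that flank the oxygen. C1-C2 drops to a single bond. C5-C9 drops to a single bond. C9-C2 rises to a double bond. One bond is thus made, and none is broken as drawn: the two bonds from the oxygen to its carbons remain, the hydrogen remains on C2, and the methyl group and both amino groups remain on their carbons.

What is new in the product? The product `C[C@:5]12O[C@@:1]1(N)[CH:2]=[C:9]2N` is bicyclic. It holds a three-membered ring of the oxygen, C1 and C5, and a four-membered ring of C1, C2, C9 and C5, and the two rings share the new bond. C1 and C5 now each bear four single bonds and are drawn as stereocentres.

Both barriers are electronic energies in the gas phase, counted from the minimum at the reactant end of the path, on geometries from B3LYP-D3(BJ)/def2-SVP.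

-0.4 kcal/mol: by so much this step's barrier moves from M06-2X/def2-TZVP, 76.0 kcal/mol, to ωB97M-V/def2-TZVP, 75.6 kcal/mol. That move has a median of -1.2 kcal/mol in its class (59 steps computed alike) and runs from -2.1 kcal/mol to -0.6 kcal/mol in eight of ten: this step lies over the upper end of that span. A next step of this class computed alike: its barrier at M06-2X/def2-TZVP plus the class's median, give or take 0.9 kcal/mol, is what to expect at ωB97M-V/def2-TZVP: it held in eight of ten or more of these steps. For this step too the sum came within the allowance: 74.8 kcal/mol, 0.8 kcal/mol from its barrier at ωB97M-V/def2-TZVP; the allowance is the longer of the span's two sides, so a step beyond the span's nearer end can still lie within the allowance; with nothing added the two barriers lie 0.4 kcal/mol apart; this step is one of the 59 steps counted.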